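The trifluoromethyl member is drawn first, `C=C/[CH:3]=[CH:2]\[CH:8]=[CH:7]/[CH2:6]C(F)(F)F>>C=C[CH2:3]/[CH:2]=[CH:8]\[CH:7]=[CH:6]\C(F)(F)F`, and the oxazol-2-yl member second, `C=C/[CH:3]=[CH:2]\[CH:8]=[CH:7]/[CH2:6]c1ncco1>>C=C[CH2:3]/[CH:2]=[CH:8]\[CH:7]=[CH:6]\c1ncco1`.

The two reactions shown share their class: either one, taken from left to right as drawn, is a [1,5]-sigmatropic hydrogen shift.

One group separates the two structures: the trifluoromethyl member carries a trifluoromethyl group where the oxazol-2-yl member carries an oxazol-2-yl ring, bonded through the ring carbon between nitrogen and oxygen. On the left-hand side of each reaction stands an open chain of seven carbons with three double bonds, a vinyl group at one end and the saturated carbon C6 at the other, holding H6. On the right-hand side stands an open chain in which the saturated carbon is C3, now holding the former H6 and bearing the vinyl group. The right-hand side has the H6-C3 bond, which the left-hand side lacks, and the H6-C6 bond breaks. C6-C7 rises to a double bond and C8-C2 rises to a double bond. C7-C8 drops to a single bond and C2-C3 drops to a single bond. These changes are the same in both members. The changed group sits directly on C6, an atom whose bonds change, on both sides: on the left-hand side C6 is a saturated carbon, and on the right-hand side it is a double-bond carbon.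

Both reaction energies are defined alike: the difference between the reactant and the product, each at its lowest located minimum, with the left-hand side subtracted; neither kind of energy has structures of its own: structures and harmonic frequencies are those of B3LYP-D3(BJ)/def2-SVP; two reaction energies within 1.0 kcal/mol of each other are too close to call; otherwise the more negative one is named as the lower; the reaction energies compared come from the single level B3LYP-D3(BJ)/def2-SVP, for the gas phase; in the zero-point-corrected energy each molecule's electronic energy is raised by the zero-point energy of its harmonic vibrations. Taken in electronic energy, the reaction energy is 7.8 kcal/mol in the trifluoromethyl member's case and -0.4 kcal/mol in the oxazol-2-yl member's, so that the oxazol-2-yl member lies 8.2 kcal/mol lower. For the reaction energy in the zero-point-corrected energy the calculation returns 7.3 kcal/mol for the trifluoromethyl member and -0.7 kcal/mol for the oxazol-2-yl member, so that the oxazol-2-yl member lies 8.0 kcal/mol lower. Run the oxazol-2-yl member's reaction forwards and the trifluoromethyl member's backwards, on paper: the energy of that exchange is the oxazol-2-yl member's reaction energy less the trifluoromethyl member's. On going from electronic energy to the zero-point-corrected energy the reaction energy of the trifluoromethyl member shifts by -0.5 kcal/mol, the one of the oxazol-2-yl member by -0.3 kcal/mol: the difference goes from -8.2 kcal/mol to -8.0 kcal/mol, a change of 0.2 kcal/mol. In this class, where 146 pairs of 105 reactions are counted, one reaction energy shifts by 0.2 kcal/mol and a pair's difference by 0.1 kcal/mol (median sizes); in eight pairs out of ten the difference changes by 0.2 kcal/mol at most; a lower member is named in electronic energy in 81 pairs; in the zero-point-corrected energy that member stays lower in 74, gives way in none, and the call is too close in 7; this pair was itself counted. If the pair is a new one of this class, the difference in the zero-point-corrected energy can be put equal to the one in electronic energy, a rule that is off by 0.2 kcal/mol or less eight times out of ten; of the 81 ranked pairs the ranking survives in 74; for a single reaction energy the median shift is 0.2 kcal/mol, two times the difference's 0.1 kcal/mol or more; agreement between the two settings is counted; the accuracy of the harmonic treatment is a separate matter. Held against that rule, this pair's difference changes by 0.2 kcal/mol, within the rule's 0.2 kcal/mol; the oxazol-2-yl member stays the lower member, in electronic energy and in the zero-point-corrected energy.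

How often such an estimate holds was counted on some computed cases of the class; for further cases it may hold less often.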